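How high is the barrier when this furan ester meets this aldehyde, and which number should I quote?

Let us begin with the drawing. In `COC(=O)[c:9]1o[cH:7][cH:2][cH:4]1` the ester group sits on C9, and the ring oxygen links C9 to C7, which carries a hydrogen. C2 and C4 are the two remaining ring carbons. In `COC(=O)OC[CH:8]=[O:3]` the aldehyde carbon C8 carries a hydrogen, the carbonyl oxygen O3 and a methylene group, and that methylene bears the methyl carbonate group. Written out, the whole step is `COC(=O)[c:9]1o[cH:7][cH:2][cH:4]1.COC(=O)OC[CH:8]=[O:3]>>COC(=O)OC[C@H:8]1[C@@H:7]2O[C@@:9](C(=O)OC)([CH:4]=[CH:2]2)[O:3]1`. Two bonds form, C7-C8 and C9-O3. C8-O3 drops to a single bond, and C2-C4 rises to a double bond. C9 ends up bonded to two oxygens. The reacting atoms form a ring of six atoms at the endo transition state.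

The step drawn here, read from left to right, is a hetero-Diels-Alder reaction of a diene with a heterodienophile.

From these structures the forecaster reasoned that the furan ring must give up its aromatic stabilization. It reasoned that a carbonyl would be a poorer dienophile than an alkene. The forecaster thought that both molecules were electron-poor and that the orbital match would be mediocre. Those costs should all add to the barrier. The forecaster expected a reaction running downhill in electronic energy. It reasoned that turning two pi bonds into two sigma bonds would pay, while the lost stabilization and the cost of the bicycle would cancel much of that gain.

Now we need a convention: unless something else is named, an energy here is an electronic energy at ωB97M-V/def2-TZVP on geometries from B3LYP-D3(BJ)/def2-SVP in the gas phase and a barrier is counted from the separated molecules. The bare climb comes out as a barrier that comes to 24.1 kcal/mol in electronic energy above the separated molecules at ωB97M-V/def2-TZVP//B3LYP-D3(BJ)/def2-SVP in the gas phase. The blind forecast of 27.0 kcal/mol for the barrier in electronic energy above the separated molecules at ωB97M-V/def2-TZVP//B3LYP-D3(BJ)/def2-SVP in the gas phase proved 2.9 kcal/mol too high.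

Your question has several correct answers, so let us walk through them. With vibrations switched on, the first entry is a barrier that comes to 25.8 kcal/mol in electronic energy with zero-point energy above the separated molecules at ωB97M-V/def2-TZVP//B3LYP-D3(BJ)/def2-SVP in the gas phase. Thermal terms then give a barrier that comes to 25.1 kcal/mol in enthalpy above the separated molecules at ωB97M-V/def2-TZVP//B3LYP-D3(BJ)/def2-SVP in the gas phase.

The next quantity is the one that enters a rate constant: the cost of reaching the saddle point once the thermal motions of the molecules are weighed in.

The plain harmonic treatment gives a barrier that comes to 39.1 kcal/mol in free energy (harmonic, 1 atm) above the separated molecules at ωB97M-V/def2-TZVP//B3LYP-D3(BJ)/def2-SVP in the gas phase. Grimme's treatment of the low modes gives a barrier that comes to 40.3 kcal/mol in free energy (low modes after Grimme, 1 atm) above the separated molecules at ωB97M-V/def2-TZVP//B3LYP-D3(BJ)/def2-SVP in the gas phase.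

The standard state comes next. The harmonic treatment stands at a barrier that comes to 37.2 kcal/mol in free energy (harmonic, 1 M) above the separated molecules at ωB97M-V/def2-TZVP//B3LYP-D3(BJ)/def2-SVP in the gas phase. The low-mode treatment stands at a barrier that comes to 38.4 kcal/mol in free energy (low modes after Grimme, 1 M) above the separated molecules at ωB97M-V/def2-TZVP//B3LYP-D3(BJ)/def2-SVP in the gas phase.

That leaves the question of where the step leads. The first figure is a reaction energy that comes to 17.6 kcal/mol in electronic energy between the minima at the two ends of the path at B3LYP-D3(BJ)/def2-SVP in the gas phase. The calculation also finds a reaction energy that comes to 9.0 kcal/mol in electronic energy between the minima at the two ends of the path at ωB97M-V/def2-TZVP//B3LYP-D3(BJ)/def2-SVP in the gas phase. Last stands a reaction energy that comes to 3.5 kcal/mol in electronic energy between the separate, relaxed molecules of the two sides at ωB97M-V/def2-TZVP//B3LYP-D3(BJ)/def2-SVP in the gas phase. The blind forecast of -6.0 kcal/mol for the reaction energy in electronic energy between the separate, relaxed molecules of the two sides at ωB97M-V/def2-TZVP//B3LYP-D3(BJ)/def2-SVP in the gas phase proved 9.5 kcal/mol too low.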